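The reaction starts from the nitrone `C1C[N+:7]([O-:5])=[CH:9]C1` and the alkyne `C[C:3]#[C:4]C1CCC1`. In the nitrone a five-membered ring holds N7 and C9, joined by a double bond. N7 carries O5 outside the ring, with the positive formal charge on N7 and the negative one on O5. C9 carries one hydrogen and a ring methylene, and the other ring neighbour of N7 is a methylene as well. In the alkyne C3 and C4 are joined by a triple bond, with a methyl group on C3 and a cyclobutyl group on C4.

Which atoms can pair up? The nitrone offers C9 and O5 as its two ends, and the alkyne offers C3 and C4. Each nitrone end takes one alkyne carbon, and two matchings exist. Path 2 is drawn as `C1C[N+:7]([O-:5])=[CH:9]C1.C[C:3]#[C:4]C1CCC1>>C[C:3]1=[C:4](C2CCC2)[C@H:9]2CCC[N:7]2[O:5]1`. There C9-C4 forms and O5-C3 forms. Path 1 is drawn as `C1C[N+:7]([O-:5])=[CH:9]C1.C[C:3]#[C:4]C1CCC1>>C[C:3]1=[C:4](C2CCC2)[O:5][N:7]2CCC[C@H:9]21`. There C9-C3 forms and O5-C4 forms. In both products C9-N7 drops to a single bond, and C3 and C4 stay joined by a double bond.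

Where do the two alkyne groups end up? On path 2 the cyclobutyl group stands on the carbon bonded to C9, and the methyl group on the carbon bonded to O5. On path 1 the methyl group stands on the carbon bonded to C9, and the cyclobutyl group on the carbon bonded to O5. Each product keeps the five-membered ring of the nitrone and the four-membered ring of the cyclobutyl group. The new ring shares C9 and N7 with the old one.

Which orientation should have the lower barrier? From the structures alone, the forecaster reasoned that two plain alkyl groups would leave the triple bond without a strong polarization. It reasoned that the electronic bias would be slight and that the choice would fall mainly to the room at each end of the nitrone. The forecaster thought that C9 would offer little room inside its ring and that the exposed O5 would offer plenty. It reasoned that the cyclobutyl group should end up on the carbon bonded to O5 and the methyl group beside C9. The forecaster expected that path 1 would have the lower barrier.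

Unless the sentence names something else, read every energy as electronic energy at ωB97M-V/def2-TZVP on geometries from B3LYP-D3(BJ)/def2-SVP in the gas phase and every barrier as measured from the separated molecules. The blind forecast that path 1 would have the lower barrier does not hold: the barrier in electronic energy above the separated molecules at ωB97M-V/def2-TZVP//B3LYP-D3(BJ)/def2-SVP in the gas phase on path 2, 14.2 kcal/mol, and that on path 1, 14.6 kcal/mol, are about the same.

What do the two saddle points look like? At each transition state the reacting atoms form a ring of five atoms. The optimised structures have C9-C4 at 2.18 Å and O5-C3 at 2.11 Å at the transition state of path 2, and C9-C3 at 2.17 Å and O5-C4 at 2.13 Å at the transition state of path 1.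

How much of the bond change has happened at these points? Bond orders are Wiberg bond orders in the IAO basis, at B3LYP-D3(BJ)/def2-SVP. In the calculation, the transition state is early in both paths. The two paths are about the same in the mean share of their change in bond order that the two forming bonds have made and the synchronicity, all at the transition state.

Does either barrier stand apart from the other? The barrier in electronic energy above the separated molecules at ωB97M-V/def2-TZVP//B3LYP-D3(BJ)/def2-SVP in the gas phase of path 1 and that of path 2 lie 0.4 kcal/mol apart, which counts as about the same. Path 2 and path 1 lie too close to name a winner.

What of the two products? The reaction energy in electronic energy between the separate, relaxed molecules of the two sides at ωB97M-V/def2-TZVP//B3LYP-D3(BJ)/def2-SVP in the gas phase on path 2, -49.2 kcal/mol, and that on path 1, -49.3 kcal/mol, are about the same.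

And the barriers from the method that gave the geometries? The barrier in electronic energy above the separated molecules at B3LYP-D3(BJ)/def2-SVP in the gas phase on path 2, 9.5 kcal/mol, and that on path 1, 9.7 kcal/mol, are about the same.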